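The bonds to be made and broken can be read off `[H]/N=[C:6](/N)[CH:1](C)[O:9][C:5](C)=O>>C[CH:1]=[O:9].[H]/N=[C:6](/N)[C:5](C)=O`: C5-C6 forms, C1-C6 and C5-O9 break, and C1-O9 rises to a double bond. That makes one new bond and two lost ones, and the fourth change falls on a bond that stays in place.

In the reactant `[H]/N=[C:6](/N)[CH:1](C)[O:9][C:5](C)=O`, C1 carries a methyl group and is joined to both O9 and C6. O9 is also joined to C5, the carbonyl carbon of the acetyl group, and C6 bears the two nitrogens. On the product side, C1 and O9 end up in `CC=O`, while C5 is bonded to C6 in `[H]/N=C(/N)C(C)=O` and keeps its carbonyl oxygen.

All four changes belong to the same step. At its saddle point the reacting atoms C1, C6, C5 and O9 form a ring of four atoms. This saddle point and the minima on both sides were optimised at B3LYP-D3(BJ)/def2-SVP in the gas phase, and each other level taken up here is a single point on those geometries.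

What does a change of level do to the barrier of this step? What follows is electronic energy at B3LYP-D3(BJ)/def2-SVP in the gas phase wherever nothing else is named, with each barrier counted from the minimum at the reactant end of the path. The first level to try is B3LYP/def2-SVP, which keeps the basis set of the geometry's own level. For this saddle point, in electronic energy in the gas phase, the change from B3LYP-D3(BJ)/def2-SVP to B3LYP/def2-SVP//B3LYP-D3(BJ)/def2-SVP raises the barrier, counted from the minimum at the reactant end of the path, by 2.1 kcal/mol. Two levels remain, each with another functional and another basis set. Taking the first of these, in electronic energy in the gas phase, the change from B3LYP-D3(BJ)/def2-SVP to M06-2X/def2-TZVP//B3LYP-D3(BJ)/def2-SVP raises the barrier, counted from the minimum at the reactant end of the path, by 4.3 kcal/mol. For the second, in electronic energy in the gas phase, the change from B3LYP-D3(BJ)/def2-SVP to ωB97M-V/def2-TZVP//B3LYP-D3(BJ)/def2-SVP raises the barrier, counted from the minimum at the reactant end of the path, by 3.5 kcal/mol.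

With the shifts settled, how high is the barrier itself at each level? Opening with the geometry's own level and keeping the same order, the barrier in electronic energy above the minimum at the reactant end of the path in the gas phase, always with the saddle point and the minima on both sides as optimised at B3LYP-D3(BJ)/def2-SVP, comes to 82.0 kcal/mol at B3LYP-D3(BJ)/def2-SVP, 84.1 kcal/mol at B3LYP/def2-SVP, 86.4 kcal/mol at M06-2X/def2-TZVP and 85.5 kcal/mol at ωB97M-V/def2-TZVP.

The last question concerns the two ends of the path: what separates them in energy at each level? The calculation starts from a 19.1 kcal/mol reaction energy in electronic energy between the minima at the two ends of the path at B3LYP-D3(BJ)/def2-SVP in the gas phase. Next in the same order stands a 19.7 kcal/mol reaction energy in electronic energy between the minima at the two ends of the path at B3LYP/def2-SVP//B3LYP-D3(BJ)/def2-SVP in the gas phase. Then comes a 22.6 kcal/mol reaction energy in electronic energy between the minima at the two ends of the path at M06-2X/def2-TZVP//B3LYP-D3(BJ)/def2-SVP in the gas phase. The last of the four is a 21.3 kcal/mol reaction energy in electronic energy between the minima at the two ends of the path at ωB97M-V/def2-TZVP//B3LYP-D3(BJ)/def2-SVP in the gas phase.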